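Notes on this step, for later. The forecaster saw the structures, the bonds that change, the level and the medium, and it saw no number of the calculation. No energy, no length and no bond order reached it, so everything it said came from the drawing alone.

Here is the drawing: `N#CC[C:1](CC#N)([SiH3:8])[C:5]#[N:9]>>N#CC[C:1](CC#N)=[C:5]=[N:9][SiH3:8]`.

As drawn, from left to right, this step is a 1,3 shift of silicon from carbon to nitrogen in alpha-silyl nitriles.

Reading the left side: C1 is a quaternary carbon. It carries the silyl group through Si8, two cyanomethyl arms and the cyano carbon C5, and C5 is triple-bonded to N9. On the right side Si8 is bonded to N9, and C5 is drawn double to both C1 and N9. So Si8-C1 breaks and Si8-N9 forms. C1-C5 rises to a double bond, and C5-N9 goes from triple to double as drawn. C1, C5 and N9 make a chain of three atoms, and the silyl group travels from one end of it to the other. The two cyanomethyl arms keep their bonds as drawn.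

The forecaster pictured silicon bridging C1 and N9 at the saddle point, roughly midway between them. It reasoned that silicon would tolerate expanded coordination far better than carbon. The forecaster expected negative charge to build on C1 as the bond to silicon lengthened. The cyano group should delocalize that charge strongly, and the cyanomethyl arms should add inductive withdrawal. The forecaster expected the product to lie below the reactant, since silicon should prefer nitrogen over carbon. From that downhill step and the stabilized carbon it concluded that the transition state would be central. The forecaster expected a barrier above the simplest silyl migrations between heteroatoms, since a carbon-silicon bond would have to stretch and a nitrile would have to bend. That barrier was expected to stay under a purely carbon-centred shift. For the geometry it expected a clear stretch of the bond to C1, and it expected the bond to N9 to stay above its final length.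

Now the saddle point itself. The optimised structure shows a single imaginary frequency of 468i cm-1. Of the stretching of the two forming and breaking bonds in the imaginary mode, Si8-N9 makes up 65%. The path runs in one stage.

Start with the bond that goes. Silicon begins with an Si8-C1 distance of 1.95 Å at the reactant end of the path. The saddle point has an Si8-C1 distance of 2.38 Å at the transition state. The forecast of 2.30 Å for Si8-C1 is 0.08 Å shorter than the calculated value and counts as a hit.

Then the bond that comes. The nitrogen side has an Si8-N9 distance of 1.76 Å at the product end of the path. Back at the saddle point stands an Si8-N9 distance of 2.29 Å at the transition state. The forecast of 2.10 Å for Si8-N9 is 0.19 Å shorter than the calculated value.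

Next, how far each bond has come, where by bond order is meant the Wiberg bond order in the IAO basis, by charge the IAO charge. The two bonds to silicon stand at an Si8-N9 bond order of 0.21 at the transition state and an Si8-C1 bond order of 0.24. The chain between C1 and N9 has a C1-C5 bond order of 1.24 and a C5-N9 bond order of 2.35. Silicon carries 0.63 e on Si8 at the reactant end of the path and 0.84 e on Si8 at the transition state. The nitrogen carries -0.21 e on N9 at the reactant end of the path and -0.33 e on N9 at the transition state. Si8-N9 has covered 22% of the way to its product bond order, and Si8-C1 has covered 73% of the way to its product bond order. At the transition state, Si8-N9 is less advanced than Si8-C1. The two forming and breaking bonds have made 48% of their change in bond order on average at the transition state. The blind forecast that the transition state would be central holds: the saddle point is central.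

That leaves the height of the climb. Here the level is B3LYP-D3(BJ)/def2-SVP in the gas phase, energies are told in electronic energy and a barrier is measured from the reactant at its lowest located minimum, save where something else is named. Re-scoring the same structures with another functional gives a 45.8 kcal/mol barrier at PBE0-D3(BJ)/def2-TZVP//B3LYP-D3(BJ)/def2-SVP in the gas phase, in electronic energy, above the reactant at its lowest located minimum. A second re-scoring gives a 48.9 kcal/mol barrier at ωB97X-D/def2-TZVP//B3LYP-D3(BJ)/def2-SVP in the gas phase, in electronic energy, above the reactant at its lowest located minimum. A third gives a 51.8 kcal/mol barrier at ωB97X-D/def2-SVP//B3LYP-D3(BJ)/def2-SVP in the gas phase, in electronic energy, above the reactant at its lowest located minimum.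

Then the medium. The barrier, counted from the reactant at its lowest located minimum, moves by 0.7 kcal/mol on the way from the gas phase into the SMD (solvation model based on density) continuum model of acetonitrile, at B3LYP-D3(BJ)/def2-SVP, in electronic energy: the two values count as about the same. The barrier, counted from the reactant at its lowest located minimum, moves by 0.1 kcal/mol on the way from the gas phase into the SMD (solvation model based on density) continuum model of toluene, at B3LYP-D3(BJ)/def2-SVP, in electronic energy: the two values count as about the same.

The climb itself comes to a 50.4 kcal/mol barrier at B3LYP-D3(BJ)/def2-SVP in the gas phase, in electronic energy, above the reactant at its lowest located minimum. The blind forecast of 33.0 kcal/mol for the barrier in electronic energy above the reactant at its lowest located minimum at B3LYP-D3(BJ)/def2-SVP in the gas phase lies 17.4 kcal/mol under the calculated value.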